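Which nitrogen of the azide ends up on the nitro-bearing carbon, and how high is the barrier for each choice?

Start with what the two paths share, as that part can be read straight off the drawings. Both begin from the same two molecules. The azide `Clc1ccc([N:8]=[N+:2]=[N-:6])cc1` is a chain of three nitrogens: N8 carries the chlorophenyl ring, N2 stands in the middle with the formal positive charge, and N6 is the terminal atom with the formal negative charge. The alkene `C/[CH:4]=[CH:7]\[N+](=O)[O-]` has two carbons joined by a double bond: C7 carries the nitro group and C4 carries the methyl group. Each path joins the two ends of the nitrogen chain, N8 and N6, to these two carbons, and N2 stays between them. Each product has a ring of five atoms, three nitrogens and two carbons, and C4-C7 and N8-N2 each drop to a single bond on both paths.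

The fork lies in the pairing of the atoms. On the substituted nitrogen path, drawn as `Clc1ccc([N:8]=[N+:2]=[N-:6])cc1.C/[CH:4]=[CH:7]\[N+](=O)[O-]>>C[C@@H:4]1[N:6]=[N:2][N:8](c2ccc(Cl)cc2)[C@@H:7]1[N+](=O)[O-]`, N8-C7 and N6-C4 form, giving `C[C@@H]1N=NN(c2ccc(Cl)cc2)[C@@H]1[N+](=O)[O-]`. On the terminal nitrogen path, drawn as `Clc1ccc([N:8]=[N+:2]=[N-:6])cc1.C/[CH:4]=[CH:7]\[N+](=O)[O-]>>C[C@@H:4]1[N:8](c2ccc(Cl)cc2)[N:2]=[N:6][C@@H:7]1[N+](=O)[O-]`, N8-C4 and N6-C7 form, giving `C[C@H]1[C@@H]([N+](=O)[O-])N=NN1c1ccc(Cl)cc1`. The atoms are identical and only the partners differ.

That leaves three open questions. How far has each new bond come at each transition state? How high is each barrier? Where do the two transition states differ?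

Progress along a bond needs a measure, and here bond orders are Wiberg bond orders in the IAO basis and charges are IAO charges, at B3LYP-D3(BJ)/def2-SVP. Take the two new bonds one path at a time. N8-C7 has covered 30% of the way to its product bond order at the transition state of the nitro-bearing carbon at substituted nitrogen path, and N6-C4 has covered 46% of the way to its product bond order. Now look at the other pairing of atoms. N8-C4 has covered 38% of the way to its product bond order at the transition state of the nitro-bearing carbon at terminal nitrogen path, and N6-C7 has covered 35% of the way to its product bond order.

With both transition states in view, the heights come next. Energies are given in electronic energy at ωB97M-V/def2-TZVP//B3LYP-D3(BJ)/def2-SVP in the gas phase and a barrier is counted from the separated molecules, unless something else is named. Both paths begin at the same pair of separated molecules, and the barrier in electronic energy above the separated molecules at ωB97M-V/def2-TZVP//B3LYP-D3(BJ)/def2-SVP in the gas phase on the nitro-bearing carbon at substituted nitrogen path, 18.4 kcal/mol, and that on the nitro-bearing carbon at terminal nitrogen path, 17.4 kcal/mol, are about the same. Stated as a gap, the barrier in electronic energy above the separated molecules at ωB97M-V/def2-TZVP//B3LYP-D3(BJ)/def2-SVP in the gas phase of the nitro-bearing carbon at terminal nitrogen path and that of the nitro-bearing carbon at substituted nitrogen path lie 0.9 kcal/mol apart, which counts as about the same. The nitro-bearing carbon at terminal nitrogen path and the nitro-bearing carbon at substituted nitrogen path lie too close to name a winner.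

Where do the two transition states differ, then? Begin with the balance between the new bonds on each path. At the transition state of the nitro-bearing carbon at substituted nitrogen path, N6-C4 is further along than N8-C7, whereas N8-C4 and N6-C7 are about equally far along at the transition state of the nitro-bearing carbon at terminal nitrogen path. As for the position along the reaction coordinate, the transition state is early in both paths.

Now the charges, beginning with the ends of the azide chain. There the two paths are about the same in the charge on N8 and the charge on N6, all at the transition state. What charges do the two alkene carbons carry? The substituted nitrogen path shows C7 with a charge of -0.09 e at the transition state of the nitro-bearing carbon at substituted nitrogen path and C4 with a charge of -0.09 e. The terminal nitrogen path shows C7 with a charge of -0.13 e at the transition state of the nitro-bearing carbon at terminal nitrogen path and C4 with a charge of -0.06 e.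

The two products are different molecules, which brings up one further question: how do the two reaction energies compare? For these, the reaction energy in electronic energy between the separate, relaxed molecules of the two sides at ωB97M-V/def2-TZVP//B3LYP-D3(BJ)/def2-SVP in the gas phase on the nitro-bearing carbon at terminal nitrogen path, -28.4 kcal/mol, is higher than that on the nitro-bearing carbon at substituted nitrogen path, -33.7 kcal/mol. Set beside the barriers from earlier, the barrier in electronic energy above the separated molecules at B3LYP-D3(BJ)/def2-SVP in the gas phase on the nitro-bearing carbon at substituted nitrogen path, 12.0 kcal/mol, and that on the nitro-bearing carbon at terminal nitrogen path, 12.2 kcal/mol, are about the same.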